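Start with me at the reactant end of the path, where you have the two molecules on the left of this scheme, each with its bonds as drawn: `CCC(=O)c1ccc([C:2]#[N+:5][S-:7])cc1.Cl[C:4]#[CH:6]>>CCC(=O)c1ccc(-[c:2]2[n:5][s:7][c:4](Cl)[cH:6]2)cc1`. As drawn, from left to right, this step is a 1,3-dipolar cycloaddition of a nitrile sulfide to an alkyne.

Take the nitrile sulfide, `CCC(=O)c1ccc([C:2]#[N+:5][S-:7])cc1`, and read it atom by atom. You see a benzene ring with two groups opposite each other. One is a propanoyl group, a ketone that takes no part in the bond changes as drawn. The other is a chain of three atoms. C2 is bound to the benzene ring and joined by a triple bond to N5, N5 carries the positive charge, and S7 at the end of the chain carries the negative charge. Now the alkyne, `Cl[C:4]#[CH:6]`. It is small: C4 bears the chlorine, C6 bears the hydrogen, and a triple bond joins the two.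

Next, read the right-hand side of the scheme. Two bonds form: C2-C6 and S7-C4. N5 stays between C2 and S7, the chlorine stays on C4, and the hydrogen stays on C6. Both C2-N5 and C6-C4 are triple bonds on the left and ring bonds on the right. The new ring has five atoms, and the benzene ring hangs on it as a substituent.

You need two conventions for what comes next: energies are given in electronic energy at B3LYP-D3(BJ)/def2-SVP in the gas phase, unless something else is named, and a barrier is counted from the complex of the two partners. Likewise, bond orders are Wiberg bond orders in the IAO basis and charges are IAO charges.

Take the pairs C2 with C6 and S7 with C4: in the calculation, at 3% of the stretch of the path in which the bonds change the electronic energy at B3LYP-D3(BJ)/def2-SVP in the gas phase is 10.5 kcal/mol above the complex of the two partners, with C2-C6 at 2.56 Å (bond order 0.07), S7-C4 at 2.96 Å (0.07).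

Where does the transition state lie? The transition state lies at 21% of the stretch of the path in which the bonds change. Judged by how far the bond changes have come, the transition state is early.

How high is that saddle point? The computed answer is a 13.8 kcal/mol barrier in electronic energy above the complex of the two partners at B3LYP-D3(BJ)/def2-SVP in the gas phase. Beside it stands a 16.2 kcal/mol barrier in electronic energy above the complex of the two partners at ωB97M-V/def2-TZVP//B3LYP-D3(BJ)/def2-SVP in the gas phase.

The path runs in one stage.

Now look again at C2-C6 and S7-C4, the two bonds that close the ring: by the calculation, at 50% of the stretch of the path in which the bonds change the electronic energy at B3LYP-D3(BJ)/def2-SVP in the gas phase is 2.7 kcal/mol below the complex of the two partners, with C2-C6 at 1.91 Å (bond order 0.71), S7-C4 at 2.51 Å (0.58).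

At 50% of that stretch the path is not yet at its end: the energy there lies 76.6 kcal/mol above the minimum at the product end of the path. The calculation gives a reaction energy in electronic energy between the minima at the two ends of the path at B3LYP-D3(BJ)/def2-SVP in the gas phase that comes to -79.3 kcal/mol. B3LYP-D3(BJ)/def2-SVP puts this step's reaction energy too high: on the same geometries ωB97M-V/def2-TZVP gives -87.6 kcal/mol.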